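`Clc1cccc([C:4]2=[CH:5][CH:7]=[CH:6][C@H:8]2[SiH3:1])c1`

In the reactant, a silyl group and a hydrogen sit on C8, the one saturated carbon of the five-membered ring, and the neighbouring ring atom C4 carries a meta-chlorophenyl group. The step as drawn is `Clc1cccc([C:4]2=[CH:5][CH:7]=[CH:6][C@H:8]2[SiH3:1])c1>>Clc1cccc([C@@:4]2([SiH3:1])[CH:8]=[CH:6][CH:7]=[CH:5]2)c1`. As drawn, from left to right, this step is a [1,5]-sigmatropic shift of a silyl group around a cyclopentadiene ring.

Within the ring, C8 is joined to C4 on one side and to C6 on the other. The four remaining ring atoms make up the diene: C4 is double-bonded to C5, C5 is singly bonded to C7, and C7 is double-bonded to C6. C5, C6 and C7 each bear one hydrogen, and C4 bears none, its third neighbour being the benzene ring. The chlorine stands on that benzene ring, meta to the carbon joined to C4. Si1 carries three hydrogens besides its bond to C8.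

Two bonds to silicon change: Si1-C8 breaks, and Si1-C4 forms, between the same silicon and the ring carbon next to C8. In the same step, four ring bonds change their order. C4-C5 drops to a single bond, and so does C7-C6, while C8-C6 rises to a double bond, as does C5-C7. No ring bond breaks, and the ring keeps its five carbons.

In the product, C4 is the saturated ring carbon, bearing both the silyl group and the meta-chlorophenyl group, and C8 now bears its hydrogen as a member of a double bond.

Both barriers are electronic energies in the gas phase, counted from the reactant at its lowest located minimum, on geometries from B3LYP-D3(BJ)/def2-SVP. 17.2 kcal/mol at B3LYP-D3(BJ)/def2-SVP, 14.6 kcal/mol at ωB97M-V/def2-TZVP: this step's barrier moves by -2.6 kcal/mol between the two. Among the 212 steps of its class computed alike the median move is -1.7 kcal/mol; between -2.6 kcal/mol and -1.3 kcal/mol lie eight of ten: this step lies at the lower edge of that span. For a next step of this class computed alike: add the class's median to the barrier at B3LYP-D3(BJ)/def2-SVP and allow for 0.9 kcal/mol: so near the sum came to the barrier at ωB97M-V/def2-TZVP in eight of ten or more of these steps. For this step too the sum came within the allowance: 15.5 kcal/mol, 0.9 kcal/mol from its barrier at ωB97M-V/def2-TZVP.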